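In `CCOC(=O)/[CH:5]=[CH:9]/[CH2:8][Se@:1](C)=[O:3]>>CCOC(=O)[C@H:5]([CH:9]=[CH2:8])[O:3][Se:1]C` the bonds to deal with are these: C5-O3 has to be made, and C8-Se1 has to be broken. The left side is an allylic selenoxide built on an ethyl ester, and the right side is an ethyl ester with an oxygen on the carbon next to its carbonyl. The step drawn here, read from left to right, is a [2,3]-sigmatropic rearrangement of an allylic sulfoxide or selenoxide (the Mislow-Evans type).

Walk along the starting chain from the ester end, the way you would check a drawing before ordering anything. The carbonyl carbon of the ethyl ester is attached to C5, which carries one hydrogen. C5 is double-bonded to C9, which also carries one hydrogen, and this double bond is drawn trans. C9 is joined to C8, a methylene carbon, and C8 is joined to Se1. Besides C8, Se1 carries a methyl group and O3, with a double bond drawn to O3, and Se1 is drawn as a stereocentre.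

The oxygen therefore sits on selenium at one end of the chain, and its target, C5, is the ester-bearing carbon at the far end of the three-carbon allyl unit. C5-O3 forms, joining that oxygen to the ester-bearing carbon. C8-Se1 breaks, and the selenium comes off the methylene carbon. Along the carbon chain the double bond moves over: C5-C9 drops to a single bond, and C9-C8 rises to a double bond. Se1-O3 drops to a single bond, and the oxygen stays attached to selenium. All five changes belong to the same step.

Now check the right side. C5 carries its hydrogen, the ester group, O3 and a vinyl group made up of C9 and C8, and C5 is now the drawn stereocentre. C8 has become the terminal methylene end of that vinyl group. Se1 is left with O3 and its methyl group, and no stereocentre is drawn at selenium. At the saddle point the reacting atoms C5, C9, C8, Se1 and O3 form a ring of five atoms, and the ester carbonyl group is s-cis to the reacting C5-C9 double bond.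

At B3LYP-D3(BJ)/def2-SVP in the gas phase: electronic energies, counted from the minimum at the reactant end of the path; a bond's progress is the share made of its change in Wiberg bond order between the path's two ends. The barrier comes to 8.9 kcal/mol, the reaction energy to -10.8 kcal/mol. The saddle point in numbers: C5-O3 2.08 Å (bond order 0.35) and C8-Se1 2.61 Å (bond order 0.34). The 43 steps of its class, computed alike, have a median of 45% for how far the two forming and breaking bonds have come at the saddle point, and eight of ten lie between 39% and 48%; here it is 45% on the mean: this step lies inside that span. Halved at the median of their reaction energies, -10.6 kcal/mol, these steps show a median of 42% at the saddle points of the more downhill half and of 47% in the other half: in this class the bonds have come less far at the saddle points of the more downhill steps; this step is of the more downhill half. Three classes computed alike, in the order of their median reaction energies, each with that median and with the median of how far the bonds have come at its saddle points: 449 steps of the kind a 1,3-dipolar cycloaddition of a sulfine (a thiocarbonyl oxide) to an alkene: -32.0 kcal/mol, 37%; this step's own class, 43 steps: -10.6 kcal/mol, 45%; 63 steps of the kind a retro-hetero-Diels-Alder loss of sulfur dioxide from a sultine to a diene: +7.4 kcal/mol, 56%. Within 6 points of the median of this step's class: there lie eight of ten or more of its steps, and so much a next step of the class has to allow for; less far the more downhill that next step is. B3LYP-D3(BJ)/def2-SVP puts this step's barrier too low: on the same geometries ωB97M-V/def2-TZVP gives 17.7 kcal/mol. At ωB97M-V/def2-TZVP the median reaction energy for this step's class would be about -2 kcal/mol in place of -10.6 kcal/mol. At ωB97M-V/def2-TZVP the median reaction energy for the 1,3-dipolar cycloaddition of a sulfine to an alkene would be about -28 kcal/mol in place of -32.0 kcal/mol.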